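Reading this as someone who makes molecules, I start with the drawing: `c1ccc([C:9]#[N+:5][S-:3])cc1.OC[C:4]#[CH:7]>>OC[c:4]1[s:3][n:5][c:9](-c2ccccc2)[cH:7]1`. On the left, the phenyl ring sits directly on C9, the carbon of the chain C9, N5, S3, with a formal plus charge on N5 and a formal minus charge on S3. In the second molecule, the alkyne carbon C4 carries the hydroxymethyl group, and C7 at the other end carries a hydrogen. The hydroxyl group stands one carbon away from C4 and is drawn unchanged on the right. There, the phenyl ring is on C9 and the hydroxymethyl group on C4, and both belong to a five-membered ring of S3, N5, C9, C7 and C4. Two bonds form, C9-C7 and S3-C4. The carbon with the phenyl ring joins the alkyne carbon with the hydrogen, and sulfur joins the carbon that bears the hydroxymethyl group.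

As drawn, from left to right, this step is a 1,3-dipolar cycloaddition of a nitrile sulfide to an alkyne.

The saddle point and the minima on both sides were optimised at B3LYP-D3(BJ)/def2-SVP, and every other level here is a single point on those structures. How high is the barrier to joining these two molecules? And how far does that number differ when the same structures go to another level?

What follows is electronic energy at B3LYP-D3(BJ)/def2-SVP in the gas phase, with each barrier counted from the separated molecules, wherever nothing else is named. Take the basis set first: in electronic energy in the gas phase, the change from B3LYP-D3(BJ)/def2-SVP to B3LYP-D3(BJ)/6-31G(d)//B3LYP-D3(BJ)/def2-SVP moves the barrier, counted from the separated molecules, by 0.2 kcal/mol: the two values count as about the same. Next comes a second level on that same basis set, and here in electronic energy in the gas phase, the change from B3LYP-D3(BJ)/def2-SVP to B3LYP/6-31G(d)//B3LYP-D3(BJ)/def2-SVP raises the barrier, counted from the separated molecules, by 6.7 kcal/mol. Back on the basis set of the geometry, with another functional, in electronic energy in the gas phase, the change from B3LYP-D3(BJ)/def2-SVP to PBE0-D3(BJ)/def2-SVP//B3LYP-D3(BJ)/def2-SVP moves the barrier, counted from the separated molecules, by 0.5 kcal/mol: the two values count as about the same. Two levels remain, and they share a basis set. For the first of them, in electronic energy in the gas phase, the change from B3LYP-D3(BJ)/def2-SVP to M06-2X/def2-TZVP//B3LYP-D3(BJ)/def2-SVP raises the barrier, counted from the separated molecules, by 5.6 kcal/mol. For the second, in electronic energy in the gas phase, the change from B3LYP-D3(BJ)/def2-SVP to ωB97X-D/def2-TZVP//B3LYP-D3(BJ)/def2-SVP raises the barrier, counted from the separated molecules, by 6.1 kcal/mol.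

Now the barriers themselves, in the same order. The starting point is a barrier that comes to 5.3 kcal/mol above the separated molecules, in electronic energy at B3LYP-D3(BJ)/def2-SVP in the gas phase. Then comes a barrier that comes to 5.1 kcal/mol above the separated molecules, in electronic energy at B3LYP-D3(BJ)/6-31G(d)//B3LYP-D3(BJ)/def2-SVP in the gas phase. The next entry is a barrier that comes to 12.0 kcal/mol above the separated molecules, in electronic energy at B3LYP/6-31G(d)//B3LYP-D3(BJ)/def2-SVP in the gas phase. With the other functional on the original basis set, the calculation has a barrier that comes to 4.8 kcal/mol above the separated molecules, in electronic energy at PBE0-D3(BJ)/def2-SVP//B3LYP-D3(BJ)/def2-SVP in the gas phase. The last two levels have a barrier that comes to 10.9 kcal/mol above the separated molecules, in electronic energy at M06-2X/def2-TZVP//B3LYP-D3(BJ)/def2-SVP in the gas phase, and a barrier that comes to 11.4 kcal/mol above the separated molecules, in electronic energy at ωB97X-D/def2-TZVP//B3LYP-D3(BJ)/def2-SVP in the gas phase.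

What about the two ends of the step, the starting molecules and the finished ring? The first pair of levels has a reaction energy that comes to -81.6 kcal/mol between the separate, relaxed molecules of the two sides, in electronic energy at B3LYP-D3(BJ)/def2-SVP in the gas phase, and a reaction energy that comes to -81.7 kcal/mol between the separate, relaxed molecules of the two sides, in electronic energy at B3LYP-D3(BJ)/6-31G(d)//B3LYP-D3(BJ)/def2-SVP in the gas phase. The second pair has a reaction energy that comes to -74.1 kcal/mol between the separate, relaxed molecules of the two sides, in electronic energy at B3LYP/6-31G(d)//B3LYP-D3(BJ)/def2-SVP in the gas phase, and a reaction energy that comes to -92.3 kcal/mol between the separate, relaxed molecules of the two sides, in electronic energy at PBE0-D3(BJ)/def2-SVP//B3LYP-D3(BJ)/def2-SVP in the gas phase. The final pair has a reaction energy that comes to -80.4 kcal/mol between the separate, relaxed molecules of the two sides, in electronic energy at M06-2X/def2-TZVP//B3LYP-D3(BJ)/def2-SVP in the gas phase, and a reaction energy that comes to -84.8 kcal/mol between the separate, relaxed molecules of the two sides, in electronic energy at ωB97X-D/def2-TZVP//B3LYP-D3(BJ)/def2-SVP in the gas phase.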